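What could the forecaster see? It had the drawings and the list of bonds that change. It saw no energy and no distance. The drawn reactant `CC(=O)c1ccc([C@H]2C=CCN=N2)cc1` holds a six-membered ring with two adjacent nitrogen atoms. In the labelled form `CC(=O)c1ccc([C@H:6]2[CH:4]=[CH:8][CH2:2][N:7]=[N:9]2)cc1`, C6 carries an aryl ring with an acetyl group, C2 is a plain methylene, N7 is double-bonded to N9, and C4 is double-bonded to C8. The drawn products are the diene `C=C/C=C\c1ccc(C(C)=O)cc1` and dinitrogen `N#N`.

As drawn, from left to right, this step is a retro-Diels-Alder loss of dinitrogen from a 3,6-dihydropyridazine to a diene.

Which bonds have to change? C6-N9 and C2-N7 break. C6-C4 and C8-C2 rise to double bonds, C4-C8 drops to a single bond, and N7-N9 rises to a triple bond.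

What could be reasoned from that alone? The forecaster reasoned that expelling dinitrogen would be a strong driving force. It concluded that so favourable a loss should have an early transition state. The forecaster expected the breaking bonds to be stretched only moderately there. The forecaster argued that this drive should keep the barrier down. The two bonds to nitrogen were a separate question. The forecaster reasoned that the aryl ring on C6 would spread any partial radical or cationic character as C6-N9 loosened. It expected no such help at the plain methylene C2. The forecaster concluded that C6-N9 should be stretched more than C2-N7.

Each of these claims needs its own test. Is there an intermediate to reckon with? The path runs in one stage.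

Any height needs a reference: barriers are counted from the minimum at the reactant end of the path; unless something else is named they are given in free energy (harmonic, 1 atm), in the gas phase, at ωB97M-V/def2-TZVP//B3LYP-D3(BJ)/def2-SVP. How do the two ends of the path compare? The calculation has a reaction energy of -44.9 kcal/mol in free energy (harmonic, 1 atm) between the minima at the two ends of the path at ωB97M-V/def2-TZVP//B3LYP-D3(BJ)/def2-SVP in the gas phase. And what has to be climbed on the way? The computed path has a barrier of 11.6 kcal/mol in free energy (harmonic, 1 atm) above the minimum at the reactant end of the path at ωB97M-V/def2-TZVP//B3LYP-D3(BJ)/def2-SVP in the gas phase. The blind forecast of 27.0 kcal/mol for the barrier in free energy (harmonic, 1 atm) above the minimum at the reactant end of the path at ωB97M-V/def2-TZVP//B3LYP-D3(BJ)/def2-SVP in the gas phase was 15.4 kcal/mol too high.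

Next come the distances, each of which needs a starting value to mean anything. For the bond at the aryl-bearing carbon, the optimised structures have C6-N9 at 1.53 Å at the reactant end of the path and C6-N9 at 1.97 Å at the transition state. The forecast of 2.26 Å for C6-N9 was 0.29 Å too long. The methylene side needs the same two readings, and the calculation supplies C2-N7 at 1.50 Å at the reactant end of the path and C2-N7 at 1.70 Å at the transition state. The forecast of 2.02 Å for C2-N7 was 0.32 Å too long.

Distances leave one question open: how far has each bond changed? That calls for a second measure, and by bond order is meant the Wiberg bond order in the IAO basis, by charge the IAO charge, at B3LYP-D3(BJ)/def2-SVP. The saddle point carries a C6-N9 bond order of 0.50 at the transition state and a C2-N7 bond order of 0.68. Among the bonds that end up multiple, the same structure has a C6-C4 bond order of 1.26, a C8-C2 bond order of 1.21 and an N7-N9 bond order of 2.34. The ring bond between the two central carbons, C4-C8, shows a C4-C8 bond order of 1.62.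

What share of the whole change do the breaking bonds reach? C6-N9 stands at 45% of its change in bond order, and C2-N7 stands at 29% of its change in bond order. On average the two breaking bonds stand at 37% of their change in bond order.

Where on the path does that put the saddle point? The blind forecast that the transition state would be early holds: the saddle point is early.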